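`Cl[C:9]#[N+:3][O-:6].O=[N+]([O-])/[CH:7]=[CH:1]/C1CC1`

Two bonds have to be made: C9-C7 forms and O6-C1 forms. No bond is lost outright. The partners are `Cl[C:9]#[N+:3][O-:6]`, in which a chlorine sits on C9 and O6 carries the negative formal charge, and `O=[N+]([O-])/[CH:7]=[CH:1]/C1CC1`, in which C7 holds the nitro group and C1 holds the cyclopropyl ring.

What else has to give way as these two bonds close? C9-N3, drawn as a triple bond in the reactant, drops to a double bond. C7-C1, the double bond of the alkene, drops to a single bond. The result is `O=[N+]([O-])[C@@H]1C(Cl)=NO[C@H]1C1CC1`, a five-membered ring in which the nitro group and the cyclopropyl ring stand on neighbouring carbons.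

What does the arrangement look like at the top of the path? At the saddle point the reacting atoms C9, N3, O6, C1 and C7 form a ring of five atoms. That saddle point, and the minima on both sides of it, were optimised at B3LYP-D3(BJ)/def2-SVP in the gas phase; each other level enters as a single point on those geometries.

How high is the climb from the two free molecules to this saddle point? A convention is needed before any energy is named: unless something else is named, an energy here is an electronic energy at B3LYP-D3(BJ)/def2-SVP in the gas phase, and a barrier is counted from the separated molecules. At the geometry's own level the calculation finds a barrier in electronic energy above the separated molecules at B3LYP-D3(BJ)/def2-SVP in the gas phase that comes to 3.9 kcal/mol.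

What do the other two levels make of the same saddle point? Without the dispersion term in its name, the next level yields a barrier in electronic energy above the separated molecules at B3LYP/def2-SVP//B3LYP-D3(BJ)/def2-SVP in the gas phase that comes to 11.1 kcal/mol. The third level, which differs in both parts of its name, gives a barrier in electronic energy above the separated molecules at M06-2X/6-311+G(d,p)//B3LYP-D3(BJ)/def2-SVP in the gas phase that comes to 8.6 kcal/mol.

How much energy is set free once the ring is closed? For the geometry's own level the computed value is a -47.9 kcal/mol reaction energy in electronic energy between the separate, relaxed molecules of the two sides at B3LYP-D3(BJ)/def2-SVP in the gas phase. Next comes a -41.1 kcal/mol reaction energy in electronic energy between the separate, relaxed molecules of the two sides at B3LYP/def2-SVP//B3LYP-D3(BJ)/def2-SVP in the gas phase. The third answer is a -54.5 kcal/mol reaction energy in electronic energy between the separate, relaxed molecules of the two sides at M06-2X/6-311+G(d,p)//B3LYP-D3(BJ)/def2-SVP in the gas phase.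

How do the barriers stand against that of the geometry's own level? For the second level, in electronic energy in the gas phase, the change from B3LYP-D3(BJ)/def2-SVP to B3LYP/def2-SVP//B3LYP-D3(BJ)/def2-SVP raises the barrier, counted from the separated molecules, by 7.2 kcal/mol. For the third level, in electronic energy in the gas phase, the change from B3LYP-D3(BJ)/def2-SVP to M06-2X/6-311+G(d,p)//B3LYP-D3(BJ)/def2-SVP raises the barrier, counted from the separated molecules, by 4.7 kcal/mol.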